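As drawn in `C[CH:4]=[N+:7]=[N-:2].C[C:1](CO)=[CH2:6]>>C[C@H:4]1[N:7]=[N:2][CH2:6][C@:1]1(C)CO`, C4 carries a methyl group and a hydrogen, and it is joined to N7, which is joined to the terminal nitrogen N2. On the alkene, C1 carries a methyl group and a hydroxymethyl group, whereas C6 is an unsubstituted methylene end. The step drawn here, read from left to right, is a 1,3-dipolar cycloaddition of a diazo compound to an alkene. In the drawing, C4-C1 and N2-C6 form, C1-C6 drops to a single bond, and C4-N7 drops to a single bond. The product is a five-membered ring, and C1 in it is bonded to four carbon atoms.

The forecaster reasoned that the dipole carbon would rather attack the open end of the alkene. It reasoned that the drawn pairing should therefore raise the barrier above that of the parent reaction. For the energy of the whole step, the forecaster argued that two sigma bonds replacing two pi bonds should make the step strongly exothermic. It expected the substituents on the alkene to reduce that gain, since the substituted double bond would be more stable to begin with. The quaternary centre in the ring should reduce the gain somewhat further.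

How high the saddle point stands depends on the kind of energy quoted. In what follows, energies are given in electronic energy at ωB97M-V/def2-TZVP//B3LYP-D3(BJ)/def2-SVP in the gas phase and a barrier is counted from the separated molecules, unless something else is named. The calculation gives a 16.8 kcal/mol barrier at ωB97M-V/def2-TZVP//B3LYP-D3(BJ)/def2-SVP in the gas phase, in electronic energy, above the separated molecules. The blind forecast of 21.0 kcal/mol for the barrier in electronic energy above the separated molecules at ωB97M-V/def2-TZVP//B3LYP-D3(BJ)/def2-SVP in the gas phase turned out 4.2 kcal/mol too high.

The kinds of energy can now be taken in turn. Zero-point motion brings an 18.3 kcal/mol barrier at ωB97M-V/def2-TZVP//B3LYP-D3(BJ)/def2-SVP in the gas phase, in electronic energy with zero-point energy, above the separated molecules. Next stands a 17.5 kcal/mol barrier at ωB97M-V/def2-TZVP//B3LYP-D3(BJ)/def2-SVP in the gas phase, in enthalpy, above the separated molecules. The free energy of activation is the free energy of the saddle point minus that of the separated molecules, at a stated temperature and standard state. The harmonic treatment yields a 31.4 kcal/mol barrier at ωB97M-V/def2-TZVP//B3LYP-D3(BJ)/def2-SVP in the gas phase, in free energy (harmonic, 1 atm), above the separated molecules. The treatment of the low modes after Grimme yields a 31.6 kcal/mol barrier at ωB97M-V/def2-TZVP//B3LYP-D3(BJ)/def2-SVP in the gas phase, in free energy (low modes after Grimme, 1 atm), above the separated molecules. A change of standard state leads to a 29.5 kcal/mol barrier at ωB97M-V/def2-TZVP//B3LYP-D3(BJ)/def2-SVP in the gas phase, in free energy (harmonic, 1 M), above the separated molecules on the harmonic route. On the Grimme route it leads to a 29.7 kcal/mol barrier at ωB97M-V/def2-TZVP//B3LYP-D3(BJ)/def2-SVP in the gas phase, in free energy (low modes after Grimme, 1 M), above the separated molecules.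

The step ends at the ring `C[C@H]1N=NC[C@]1(C)CO`. The calculation assigns it a -39.5 kcal/mol reaction energy at ωB97M-V/def2-TZVP//B3LYP-D3(BJ)/def2-SVP in the gas phase, in electronic energy, between the separate, relaxed molecules of the two sides. The blind forecast of -31.0 kcal/mol for the reaction energy in electronic energy between the separate, relaxed molecules of the two sides at ωB97M-V/def2-TZVP//B3LYP-D3(BJ)/def2-SVP in the gas phase turned out 8.5 kcal/mol too high. The path has a -34.8 kcal/mol reaction energy at ωB97M-V/def2-TZVP//B3LYP-D3(BJ)/def2-SVP in the gas phase, in electronic energy, between the minima at the two ends of the path. The same two minima show a -26.6 kcal/mol reaction energy at B3LYP-D3(BJ)/def2-SVP in the gas phase, in electronic energy, between the minima at the two ends of the path.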